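Every reacting atom in `N#CC[C@H:9]1[CH2:1][N:5]1[N:8]=O>>N#CC[CH:9]=[CH2:1].O=[N+:8]=[N-:5]` sits on or next to the nitrogen N5, which carries the nitroso group through N8. Beside N5, C1 is a plain methylene end, while C9 bears the cyanomethyl group, the one substituent on the carbon framework. The nitrogen and its two carbons make up a three-membered ring in the reactant.

Two bonds break as drawn, C9-N5 and C1-N5, and the ring opens on both sides of the nitrogen. N5 leaves with its nitroso group as `[N-:5]=[N+:8]=O`, and C9 and C1 remain in `[CH2:1]=[CH:9]CC#N`. In the drawing, C9-C1 rises to a double bond. N5-N8 rises to a double bond as well. The step drawn here, read from left to right, is a cheletropic loss of nitrous oxide from an N-nitrosoaziridine.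

The saddle point and the minima on both sides were optimised at B3LYP-D3(BJ)/def2-SVP, and each other level named here is a single point on those geometries. Two questions are open. How high is the barrier to this loss, and what is the energy of the whole step? And what does each of these two figures come to from one level to the next?

What follows is electronic energy at B3LYP-D3(BJ)/def2-SVP in the gas phase wherever nothing else is named, with each barrier counted from the reactant at its lowest located minimum. For the ring carrying the nitroso group, the calculation finds a 25.8 kcal/mol barrier in electronic energy above the reactant at its lowest located minimum at B3LYP-D3(BJ)/def2-SVP in the gas phase. Across the whole step it has a -24.0 kcal/mol reaction energy in electronic energy between the separate, relaxed molecules of the two sides at B3LYP-D3(BJ)/def2-SVP in the gas phase.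

The single points come next. This case receives a 24.3 kcal/mol barrier in electronic energy above the reactant at its lowest located minimum at B3LYP/6-31G(d)//B3LYP-D3(BJ)/def2-SVP in the gas phase. The two sides stand apart by a -25.1 kcal/mol reaction energy in electronic energy between the separate, relaxed molecules of the two sides at B3LYP/6-31G(d)//B3LYP-D3(BJ)/def2-SVP in the gas phase. In electronic energy in the gas phase, the change from B3LYP-D3(BJ)/def2-SVP to B3LYP/6-31G(d)//B3LYP-D3(BJ)/def2-SVP lowers the barrier, counted from the reactant at its lowest located minimum, by 1.5 kcal/mol.

The next pair shares one functional and differs in basis set. For the first of them the step has a 31.3 kcal/mol barrier in electronic energy above the reactant at its lowest located minimum at PBE0-D3(BJ)/def2-SVP//B3LYP-D3(BJ)/def2-SVP in the gas phase. The two sides are then separated by a -17.7 kcal/mol reaction energy in electronic energy between the separate, relaxed molecules of the two sides at PBE0-D3(BJ)/def2-SVP//B3LYP-D3(BJ)/def2-SVP in the gas phase. In electronic energy in the gas phase, the change from B3LYP-D3(BJ)/def2-SVP to PBE0-D3(BJ)/def2-SVP//B3LYP-D3(BJ)/def2-SVP raises the barrier, counted from the reactant at its lowest located minimum, by 5.5 kcal/mol. The entry of the second basis set is a 28.2 kcal/mol barrier in electronic energy above the reactant at its lowest located minimum at PBE0-D3(BJ)/def2-TZVP//B3LYP-D3(BJ)/def2-SVP in the gas phase. Its figure for the whole step is a -21.6 kcal/mol reaction energy in electronic energy between the separate, relaxed molecules of the two sides at PBE0-D3(BJ)/def2-TZVP//B3LYP-D3(BJ)/def2-SVP in the gas phase. In electronic energy in the gas phase, the change from B3LYP-D3(BJ)/def2-SVP to PBE0-D3(BJ)/def2-TZVP//B3LYP-D3(BJ)/def2-SVP raises the barrier, counted from the reactant at its lowest located minimum, by 2.4 kcal/mol.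

The last pair shares a basis set and differs in functional. The first of them assigns the step a 30.3 kcal/mol barrier in electronic energy above the reactant at its lowest located minimum at ωB97X-D/def2-TZVP//B3LYP-D3(BJ)/def2-SVP in the gas phase. Its figure for the two sides is a -24.2 kcal/mol reaction energy in electronic energy between the separate, relaxed molecules of the two sides at ωB97X-D/def2-TZVP//B3LYP-D3(BJ)/def2-SVP in the gas phase. In electronic energy in the gas phase, the change from B3LYP-D3(BJ)/def2-SVP to ωB97X-D/def2-TZVP//B3LYP-D3(BJ)/def2-SVP raises the barrier, counted from the reactant at its lowest located minimum, by 4.5 kcal/mol. The second assigns a 30.2 kcal/mol barrier in electronic energy above the reactant at its lowest located minimum at ωB97M-V/def2-TZVP//B3LYP-D3(BJ)/def2-SVP in the gas phase. For the two sides it has a -22.2 kcal/mol reaction energy in electronic energy between the separate, relaxed molecules of the two sides at ωB97M-V/def2-TZVP//B3LYP-D3(BJ)/def2-SVP in the gas phase. In electronic energy in the gas phase, the change from B3LYP-D3(BJ)/def2-SVP to ωB97M-V/def2-TZVP//B3LYP-D3(BJ)/def2-SVP raises the barrier, counted from the reactant at its lowest located minimum, by 4.4 kcal/mol.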